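Start at the reactant end of the path, with the four-membered ring closed, and ask what is really there. The reaction as drawn is `C[C:5]1=[CH:9][C:8](=O)[C@@:7]1(C)Cl>>C/[C:5]([CH:9]=[C:8]=O)=[C:7](\C)Cl`. The step drawn here, read from left to right, is an electrocyclic ring opening of a cyclobutenone to a vinylketene.

A sceptic reads the atoms before anything else. The ring of the reactant holds C5, C9, C8 and C7. C8 carries the carbonyl oxygen. C7 carries a methyl group and a chlorine atom. C5 carries the other methyl group, C9 carries a hydrogen, and these two atoms share the double bond of the ring. On the right of the arrow the ring is gone. C5 still holds its methyl group, and C7 still holds its methyl group and its chlorine, while two double bonds meet at C8, one to C9 and one to oxygen.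

Setting the two sides against each other tells us which bonds are involved. C8-C7 breaks. C8-C9 rises to a double bond. C5-C7 rises to a double bond. C9-C5 drops to a single bond.

That list is all the drawing can give. It is silent on cost and on the course of the path, and so three things have to be known. How high is the summit? Where does it lie in the stretch in which the bonds change? How many stages does the path have?

Two conventions have to be fixed before any number can mean anything. For the energies, unless something else is named, an energy here is an electronic energy at B3LYP-D3(BJ)/def2-SVP in the gas phase, and a barrier is counted from the minimum at the reactant end of the path. For the bonds, bond orders are Wiberg bond orders in the IAO basis and charges are IAO charges.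

The bond to watch is the one that is lost, between the carbonyl carbon and the carbon that bears the chlorine. In the calculation, 5% into the stretch of the path in which the bonds change, the electronic energy at B3LYP-D3(BJ)/def2-SVP in the gas phase stands at 16.7 kcal/mol above the minimum at the reactant end of the path; C8-C7 is 1.68 Å long (bond order 0.83).

Now to the summit, and the question of its place. The transition state comes at 59% of the stretch of the path in which the bonds change, and judged by how far the bond changes have come, the transition state is late. What does the molecule look like at that saddle point, and what is left of the ring bond there? The computed structure answers with this: 59% into the stretch of the path in which the bonds change, the electronic energy at B3LYP-D3(BJ)/def2-SVP in the gas phase stands at 34.3 kcal/mol above the minimum at the reactant end of the path; C8-C7 is 2.17 Å long (bond order 0.37). And at what place has that breaking bond gone through the middle of its change? C8-C7 reaches half of its change at 51% of the stretch of the path in which the bonds change.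

How high is the summit, then? One method is only one witness, and a sceptic asks for two. This path has a barrier of 34.3 kcal/mol in electronic energy above the minimum at the reactant end of the path at B3LYP-D3(BJ)/def2-SVP in the gas phase. A second method gives a barrier of 37.1 kcal/mol in electronic energy above the minimum at the reactant end of the path at ωB97M-V/def2-TZVP//B3LYP-D3(BJ)/def2-SVP in the gas phase.

Does the path break up into separate stages? The path has a single stage.

What remains of the ring bond beyond the saddle point? On the computed path, 95% into the stretch of the path in which the bonds change, the electronic energy at B3LYP-D3(BJ)/def2-SVP in the gas phase stands at 25.5 kcal/mol above the minimum at the reactant end of the path; C8-C7 is 2.52 Å long (bond order 0.11). The point at 95% of that stretch is not the path's end: its energy stands 26.2 kcal/mol above the minimum at the product end of the path. The calculation finds a reaction energy in electronic energy between the minima at the two ends of the path at B3LYP-D3(BJ)/def2-SVP in the gas phase that comes to -0.7 kcal/mol. With the geometries unchanged, a better level, ωB97M-V/def2-TZVP, gives this step a reaction energy of +2.3 kcal/mol. Whether the step is uphill or downhill therefore depends on the level.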